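Which bonds change on going from `COC(OC)[C@@H:7]1[C:4](=O)[CH:9]=[C:8]1C(F)(F)F` to `COC(OC)/[CH:7]=[C:8](\C(F)(F)F)[CH:9]=[C:4]=O`, and how high is the barrier of that step?

The reactant is a four-membered carbon ring with a ketone at C4. C7 is the one saturated ring atom: it carries a hydrogen and the dimethoxymethyl group, and it is bonded to the carbonyl carbon C4 and to C8. C8 carries the trifluoromethyl group and is joined by the ring double bond to C9, which carries a hydrogen and is bonded in turn to C4. The two substituents therefore stand on neighbouring atoms, C7 and C8.

The product has no ring. Its chain runs from the dimethoxymethyl group through C7, C8 and C9 to C4, and C4 is the carbon of a ketene unit, with double bonds to C9 and to oxygen. Setting the two drawings side by side, one ring bond has to go: C4-C7 breaks. C4-C9 rises to a double bond, which turns the carbonyl group into the ketene. C8-C7 rises to a double bond and C9-C8 drops to a single bond. The carbon-carbon double bond thus stands one position along the chain in the product.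

The step takes one molecule to one molecule, and no atom is gained or lost. C7 keeps its hydrogen and its dimethoxymethyl group, C8 keeps its trifluoromethyl group, and C9 keeps its hydrogen. C7 is a stereocentre in the reactant and a doubly bonded carbon in the product. As drawn, the dimethoxymethyl group and the trifluoromethyl group lie on the same side of the C8-C7 double bond of the product.

How high is the saddle point between these two structures?

Each number in a solvent rests on single points at the gas-phase geometries, in electronic energy at B3LYP-D3(BJ)/def2-SVP, and is set against the gas phase; the barrier is counted from the minimum at the reactant end of the path; up to 0.5 kcal/mol counts as about the same. For this ring opening the calculation gives a barrier of 25.0 kcal/mol in the gas phase. In the conductor-like model acetonitrile raises the barrier by 1.0 kcal/mol and toluene raises it by 0.5 kcal/mol: the second counts as about the same as in the gas phase. In SMD acetonitrile raises the barrier by 1.4 kcal/mol and toluene raises it by 0.9 kcal/mol. For each solvent the two continuum models, the conductor-like one and SMD, give barriers within 0.5 kcal/mol of each other. The charges are IAO charges. The labelled atoms are the four ring carbons C4, C7, C8 and C9 of the reactant as drawn: C4-C7 breaks, C4-C9 and C8-C7 rise to double bonds, and C9-C8 drops to a single bond. The labelled atoms bear 0.17 e more charge, whatever its sign, at the transition state than at the reactant end of the path. Of every 100 steps computed alike whose labelled atoms bear over 0.10 e more charge, signs aside, at the transition state, acetonitrile in the conductor-like model lowers the barrier in 64, leaves it about the same in 21 and raises it in 15: this step is one of the 15 with the higher barrier; in SMD acetonitrile raises this step's barrier.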